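`C[C:9](=[NH:2])[CH3:3].C/[CH:8]=[C:4](/C)[NH2:6]`

The forecaster thought at once of imine-enamine tautomerism, run between two molecules in place of inside one. The step has to form C8-H3 and H6-N2 and has to break C3-H3 and N6-H6, and the reacting atoms form a ring of eight atoms. The forecaster judged that the two transfers should differ. Passing H6 between two nitrogen atoms should be soft and cheap, and the forecaster thought N2 a willing acceptor. Passing H3 from carbon to carbon should be the hard part, and it reasoned that the carbon-hydrogen bond on C3 was poorly polarized. The forecaster expected the nitrogen transfer to lead and the carbon transfer to lag. It reasoned that the transition state should be central because the step should be close to thermoneutral. The forecaster expected C8-H3 to be stretched at the saddle point, and H6-N2 should be shorter and further advanced. The forecaster thought the barrier would rest on breaking C3-H3 and on bringing eight atoms into a ring.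

Each of these claims needs its own test, and the two molecules need names for that: partner A is `C[C:9]([CH3:3])=[NH:2]`, which bears N2, C3, H3 and C9, and partner B is `C/[CH:8]=[C:4](/C)[NH2:6]`, which bears C4, N6, C8 and H6.

What has to be known about the geometry? The place of each moving hydrogen at the saddle point comes at the head of the list. For the new bond on C8, the calculation has a C8-H3 distance of 1.11 Å at the product end of the path, and the transition state has a C8-H3 distance of 1.67 Å at the transition state. The forecast of 1.40 Å for C8-H3 is 0.27 Å shorter than the calculated value. And the new bond on N2? The same path has an H6-N2 distance of 1.02 Å at the product end of the path, and the transition state has an H6-N2 distance of 1.07 Å at the transition state. The forecast of 1.25 Å for H6-N2 is 0.18 Å longer than the calculated value.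

What of the bonds being given up? One runs from a C3-H3 distance of 1.10 Å at the reactant end of the path to a C3-H3 distance of 1.25 Å at the transition state. The other runs from an N6-H6 distance of 1.02 Å at the reactant end of the path to an N6-H6 distance of 1.74 Å at the transition state.

Distances leave open how much bond is present, and that question needs a measure of its own: bond orders are Wiberg bond orders in the IAO basis and charges are IAO charges, at B3LYP-D3(BJ)/def2-SVP. In those terms, the bond order of H6-N2 at the transition state, 0.73, is larger than that of C8-H3, 0.26, and the bond order of C3-H3 at the transition state, 0.63, is larger than that of N6-H6, 0.15. Do the heavy-atom bonds share in the change? Partner A shows a bond order of 1.22 for C3-C9 at the transition state and a bond order of 1.48 for C9-N2. Partner B shows a bond order of 1.52 for C4-N6 and a bond order of 1.32 for C4-C8.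

A bond order needs a yardstick, namely the distance from start to finish. C8-H3 has covered 29% of the way to its product bond order, while H6-N2 has covered 80% of the way to its product bond order. C3-H3 has covered 34% of the way to its product bond order, while N6-H6 has covered 83% of the way to its product bond order. How do the pairs move along the path? Along the path C3-H3 and C8-H3 change together, and along the path N6-H6 and H6-N2 change together. Along the path C3-H3 lags behind N6-H6. Is there an intermediate to search for? The path has a single stage. Where does that leave the saddle point as a whole? On average the four forming and breaking bonds stand at 56% of their change in bond order at the transition state, with a synchronicity of 0.70 at the transition state. The blind forecast that the transition state would be central holds: this is a central transition state.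

The remaining test concerns energy, and its terms must be fixed: the level is ωB97M-V/def2-TZVP//B3LYP-D3(BJ)/def2-SVP in the gas phase and the energies are given in electronic energy, unless something else is named; a barrier is counted from the separated molecules.

Which orbitals can face each other across the gap between the molecules? The occupied side offers the HOMO of partner A at -6.9 eV at B3LYP-D3(BJ)/def2-SVP and the HOMO of partner B at -5.2 eV at B3LYP-D3(BJ)/def2-SVP. The empty side offers the LUMO of partner A at 0.2 eV at B3LYP-D3(BJ)/def2-SVP and the LUMO of partner B at 1.2 eV at B3LYP-D3(BJ)/def2-SVP. The gap from the HOMO of partner B to the LUMO of partner A at B3LYP-D3(BJ)/def2-SVP, 5.4 eV, is smaller than the gap from the HOMO of partner A to the LUMO of partner B at B3LYP-D3(BJ)/def2-SVP, 8.1 eV. How much charge crosses? Partner A has given up 0.20 e of charge at the transition state, and partner B has taken up 0.20 e of charge at the transition state.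

What does it cost to bring each molecule into shape? The electronic distortion energy of partner A at B3LYP-D3(BJ)/def2-SVP in the gas phase, 17.0 kcal/mol, is smaller than that of partner B, 86.6 kcal/mol. Against that cost stands an electronic interaction energy of -71.5 kcal/mol between the two distorted partners at the transition state at B3LYP-D3(BJ)/def2-SVP in the gas phase.

How do the two sides of the step compare? The calculation has a reaction energy of 0.6 kcal/mol in electronic energy between the separate, relaxed molecules of the two sides at ωB97M-V/def2-TZVP//B3LYP-D3(BJ)/def2-SVP in the gas phase.

And how high is the pass between them? One answer is a 32.2 kcal/mol barrier in electronic energy above the separated molecules at B3LYP-D3(BJ)/def2-SVP in the gas phase. The other answer is a 42.6 kcal/mol barrier in electronic energy above the separated molecules at ωB97M-V/def2-TZVP//B3LYP-D3(BJ)/def2-SVP in the gas phase. The blind forecast of 26.0 kcal/mol for the barrier in electronic energy above the separated molecules at ωB97M-V/def2-TZVP//B3LYP-D3(BJ)/def2-SVP in the gas phase lies 16.6 kcal/mol under the calculated value.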